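`[CH3:4][OH:6].Fc1cc(F)cc(C[CH:1]=[O:9])c1>>[CH2:4]=[O:6].Fc1cc(F)cc(C[CH2:1][OH:9])c1`

`[CH3:4][OH:6].FC[CH:1]=[O:9]>>[CH2:4]=[O:6].FC[CH2:1][OH:9]`

The pair shown is made of two reactions of a single class: from left to right as drawn, an uncatalysed transfer of two hydrogens from an alcohol to a carbonyl group each time.

Same in both: methanol stands on the left-hand side and formaldehyde on the right-hand side, and the reacting heavy atoms carry the same labels, C4 and O6 in methanol, C1 and O9 in the carbonyl group of an aldehyde; the hydrogens that move, H6 and H4, are named after the methanol atoms they start on. The 3,5-difluorophenyl member has on its left-hand side the aldehyde that bears this aryl ring, and on its right-hand side the primary alcohol with the ring in the same place. The fluoro member has on its left-hand side the aldehyde that bears a single fluorine, and on its right-hand side the corresponding primary alcohol. The right-hand side has H4-C1 and H6-O9, two bonds absent on the left-hand side. H4-C4 and O6-H6 are gone. C4-O6 rises to a double bond, and C1-O9 drops to a single bond. The one changed group is the 3,5-difluorophenyl ring in one member, the fluorine atom in the other. On both sides of each reaction it sits on the methylene carbon next to C1. That methylene carbon is joined to C1 and carries no label. The ring's two fluorines lie further off, on ring carbons.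

The four numbers rest on the structures optimised in the gas phase; which member has the lower, that is the more negative, reaction energy is said only for differences above 1.0 kcal/mol; for both members the reaction energy is taken between the separate, relaxed molecules of the two sides, right-hand side less left-hand side; the four reaction energies are electronic energies, computed at B3LYP-D3(BJ)/def2-SVP.

In the gas phase, 2.3 kcal/mol is computed as the reaction energy of the 3,5-difluorophenyl member, 0.1 kcal/mol as that of the fluoro member: the fluoro member is lower in reaction energy by 2.2 kcal/mol.

The 3,5-difluorophenyl member's reaction energy in a conductor-like polarizable continuum model of toluene amounts to 3.4 kcal/mol, the fluoro member's to 0.4 kcal/mol, so that the fluoro member lies 3.0 kcal/mol lower.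

The difference, the fluoro member's reaction energy less the 3,5-difluorophenyl member's, is itself a reaction energy: that of a formal exchange, the fluoro member's reaction run forwards and the 3,5-difluorophenyl member's run backwards.

Between the gas phase and the conductor-like model of toluene the shifts in reaction energy are +1.1 kcal/mol for the 3,5-difluorophenyl member, +0.3 kcal/mol for the fluoro member: the difference goes from -2.2 kcal/mol to -3.0 kcal/mol, a change of 0.8 kcal/mol.

The count for this class covers 242 pairs built from 215 reactions: 0.3 kcal/mol is the median size of a difference's change, 0.5 kcal/mol that of a reaction energy's shift; in eight pairs out of ten the change is 0.6 kcal/mol or less; a lower member is named in the gas phase in 153 pairs; in the conductor-like model of toluene that member stays lower in 146, gives way in none, and the call is too close in 7; this pair was itself counted.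

On a further pair from this class, the difference in the gas phase serves as the estimate in the conductor-like model of toluene, to within 0.6 kcal/mol eight times out of ten; the ranking is kept in 146 of 153 ranked pairs; one reaction energy alone shifts by 0.5 kcal/mol in the median, more than the 0.3 kcal/mol of a difference but short of double; the accuracy of the continuum model is not what these counts test.

This pair's own difference changes by 0.8 kcal/mol between the two settings, outside the rule's 0.6 kcal/mol; and the fluoro member keeps the lower reaction energy from the gas phase to the conductor-like model of toluene.

How often such an estimate holds was counted on some computed cases of the class; for further cases it may hold less often.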